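Before any number, only the drawing is on the table: `c1c2ccc(cc2oc(=O)c1)OC(=O)/[CH:4]=[CH:3]/c1ccccc1.o1[cH:2][cH:8][cH:7][cH:9]1>>c1c2c(cc(cc2)OC(=O)[C@H:4]2[C@@H:9]3O[C@@H:2]([CH:8]=[CH:7]3)[C@@H:3]2c2ccccc2)oc(c1)=O`.

The forecaster's first thought was that the furan should make a poor diene because the step would sacrifice its aromatic stabilization. The aryl ester should be a somewhat stronger acceptor than a simple alkyl ester, and that should lower the acceptor orbital slightly. The phenyl group on C3 would lose its conjugation with the alkene and would get in the way at the carbon approaching C2. Both effects should raise the barrier compared with a simple acrylate. The forecaster reasoned that dispersion contact between the aromatic groups and the furan would offset part of this penalty. From these points the forecaster inferred a single figure for the electronic barrier.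

For the geometry, the forecaster reasoned that the ester would polarize the alkene and make C3 the more electrophilic end. C2 of the furan should therefore bond to C3 ahead of the other pair, leaving charge on C4 for the ester to stabilize. The phenyl group should oppose this by hindering C3, so the forecaster expected a moderate imbalance. The forecaster concluded that C3-C2 should be the shorter forming bond at the saddle point and that C4-C9 should be the longer, and it named a length for each.

What can be read off the drawing? Two bonds form between the molecules, C3-C2 and C4-C9.

Read left to right, the step is a Diels-Alder reaction.

What stands behind the numbers that answer all this?

The origin of both energies and geometries is OrbMol v2, a neural network potential. The potential approximates ωB97M-V/def2-TZVPD. A small network taught on related steps at the potential's target DFT level corrected both geometries and energies.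

Numbers mean gas-phase electronic energy, measured from the isolated molecules.

So how high is the climb? The calculation shows a barrier that comes to 18.9 kcal/mol. The blind guess of 21.0 kcal/mol for the barrier proved 2.1 kcal/mol too high. One starting conformer underlies the barrier.

What separates the two sides of the step? They differ by a -10.5 kcal/mol reaction energy, between the separate, relaxed molecules of both sides.

Energies say nothing about the bonds themselves, and a sceptic wants those too. GFN2-xTB yielded charges and Wiberg bond orders.

With those terms defined, what does the saddle point look like? The two new bonds show a bond order of 0.42 for C3-C2 at the transition state and a bond order of 0.34 for C4-C9. The alkene bond of the substrate carries a bond order of 1.36 for C4-C3. Among the furan carbons, the computed structure has a bond order of 1.28 for C2-C8, a bond order of 1.57 for C8-C7 and a bond order of 1.30 for C7-C9.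

Which way has charge gone between the two molecules? The furan has given up electron density at the transition state, and the substrate has taken up electron density at the saddle point.

The lengths remain to be asked about. For scale, the product has a C3-C2 separation of 1.56 Å at the end of the path and C4-C9 measuring 1.57 Å at the end of the path. The saddle point has a C3-C2 distance of 2.03 Å. The forecast of 2.09 Å for C3-C2 was 0.06 Å too long. The other forming bond shows C4-C9 at 2.15 Å at the saddle point. The forecast of 2.30 Å for C4-C9 turned out 0.15 Å too long. The carbonyl group on the alkene lies under the diene (endo), and the other approach is not told here.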